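On seeing `C[C@@H:4]([CH2:6][OH:9])[CH2:8][CH3:2]`, the forecaster thought of a fragmentation around a ring of six atoms that has no double bond to receive the hydrogen. The forecaster reasoned that the acceptor would be a saturated methyl carbon, which would have to leave C8 while it picks up H9.

What do the drawn structures require? In the reaction `C[C@@H:4]([CH2:6][OH:9])[CH2:8][CH3:2]>>[CH4:2].C[CH:4]=[CH2:8].[O:9]=[CH2:6]`, the bond C2-H9 forms. The bonds O9-H9, C4-C6 and C2-C8 break. In the products C6-O9 rises to a double bond, and C8-C4 rises to a double bond too. The products are methane `C`, propene `C=CC` and formaldehyde `C=O`.

How high should the barrier be? The forecaster argued that two carbon-carbon single bonds and one oxygen-hydrogen bond would have to give way with no unsaturation at hand to help. It reasoned that a methyl group serving as leaving group and hydrogen acceptor at once should make the step very costly. The forecaster assumed that a pure functional with a small basis would take something off the figure.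

What should the saddle point look like? The forecaster pictured H9 in flight between O9 and C2, and it expected C2-H9 to be clearly longer than in methane. The forecaster thought that C4-C6 would be clearly stretched but not gone, since the carbonyl group should develop as oxygen gives up its hydrogen. It reasoned that the methyl substituent on C4 would ease this cleavage. The forecaster judged that an endothermic step with all breaking bonds strongly elongated should have a late transition state.

Bond orders (Wiberg, IAO basis) and IAO charges are ours, at B3LYP-D3(BJ)/def2-SVP on the geometries of the data set of Grambow, Pattanaik and Green, as is any energy named at that level. The saddle point and the energies at B97-D3/def2-mSVP are that set's own: enthalpies in the gas phase, each side as the set optimised it, the molecules of a side together as one complex. The set checked that the motion of the imaginary mode fits the bonds that change, and it reports no path followed down from the saddle point.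

Where is the hydrogen at the saddle point? The optimised structure has O9-H9 measuring 1.34 Å at the transition state, against O9-H9 measuring 0.97 Å in the reactant. On the carbon side it shows C2-H9 measuring 1.27 Å at the transition state. The forecast of 1.45 Å for C2-H9 was 0.18 Å too long.

How do the two carbon-carbon bonds stand? Both begin alike, with C4-C6 measuring 1.53 Å in the reactant and C2-C8 measuring 1.53 Å. At the saddle point, C4-C6 at the transition state, 1.75 Å, is shorter than C2-C8, 2.39 Å. For the bond beside the oxygen-bearing carbon, the blind forecast of 2.00 Å for C4-C6 at the transition state was 0.25 Å too long.

What do the bond orders add? On the four bonds in turn: C2-C8 stands at 66% of its change in bond order, and O9-H9 stands at 62% of its change in bond order. Next, C2-H9 stands at 58% of its change in bond order, and C4-C6 stands at 31% of its change in bond order. The two bonds that become double show a C6-O9 bond order of 1.26 and a C8-C4 bond order of 1.30. The methyl carbon carries a charge of -0.38 e on C2 in the reactant and a charge of -0.54 e on C2 at the transition state.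

Where does that place the saddle point between the two sides? On average the four forming and breaking bonds stand at 54% of their change in bond order. On its position, the blind forecast that the transition state would be late does not hold: the transition state is central.

What is the motion at the top? The frequency analysis has a single imaginary frequency of 1144i cm-1.

How high is it, then? The data set has a reaction energy that comes to 19.5 kcal/mol. For the back reaction there is a reverse barrier of 52.4 kcal/mol above the products' complex. In the forward direction the calculation finds a 71.9 kcal/mol barrier above the reactant. Here the blind forecast of 100.0 kcal/mol for the barrier was 28.1 kcal/mol too high.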